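In `COC(=O)Oc1cc[c:4]2c(c1)[c:2]([C:3](=[O:1])[O-:8])[n:5][o:7]2>>COC(=O)Oc1cc[c:4]([O-:7])c([C:2]#[N:5])c1.[C:3](=[O:1])=[O:8]`, the left side holds a five-membered ring with adjacent nitrogen and oxygen atoms, fused to a six-membered ring that carries a methyl carbonate group. The reacting atoms lie next to one another. The carboxylate group sits on C2, and its carbon, C3, carries O1 and the negatively charged O8. C2 is doubly bonded to N5, N5 is bonded to O7, and O7 is bonded to C4 of the six-membered ring. The methyl carbonate group appears unchanged on the product side.

The step drawn here, read from left to right, is a Kemp decarboxylation, in which a 1,2-benzisoxazole-3-carboxylate loses carbon dioxide as the N-O bond breaks, drawn as one step.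

Two bonds have to break: C3-C2, which sets carbon dioxide free, and N5-O7, which opens the ring. In the drawing, O8-C3 rises to a double bond and C2-N5 rises to a triple bond in the cyano group, while O7 ends as an oxide on C4 with the negative charge. Throughout, the charges are IAO charges and the bond orders are of Wiberg's kind, in the IAO basis, at B3LYP-D3(BJ)/ma-def2-SVP (with p functions on hydrogen). This leaves several questions open. Do the two breaking bonds change in one stage or in two? How long are they at the transition state, and which has come further? Where does that point lie between reactant and product? Which end of the breaking N5-O7 bond takes up negative charge? How high is the barrier?

The drawn anion has C3-C2 at 1.53 Å at the reactant end of the path and N5-O7 at 1.40 Å. In the calculation, along the path the bonds change in one stage. The saddle point shows lengths of 1.81 Å for C3-C2 and 2.11 Å for N5-O7 at the transition state. Its bond orders give a direct comparison: the bond order of C3-C2 at the transition state, 0.50, is larger than that of N5-O7, 0.36. Measured against the whole change, C3-C2 has made 46% of its change in bond order at the transition state, while N5-O7 has made 67% of its change in bond order. As for the sequence, along the path C3-C2 lags behind N5-O7. On average the two breaking bonds stand at 56% of their change in bond order at the transition state, and the path has a synchronicity of 0.81 at the transition state. The bonds that end as multiple bonds stand at O8-C3 with a bond order of 1.66 at the transition state and C2-N5 with a bond order of 2.14. On the question of position, the transition state is central.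

Now the two ends of the breaking ring bond. The optimised structures place -0.20 e on O7 at the reactant end of the path and -0.51 e on O7 at the transition state. The same two points on the other end carry -0.15 e on N5 at the reactant end of the path and -0.21 e on N5 at the transition state.

The remaining questions concern energy. What follows is electronic energy at ωB97M-V/def2-TZVP on geometries from B3LYP-D3(BJ)/ma-def2-SVP (with p functions on hydrogen) in a conductor-like polarizable continuum model of acetonitrile, with each barrier counted from the minimum at the reactant end of the path, wherever nothing else is named; the geometries were optimised in that medium too. The calculation gives a 28.3 kcal/mol barrier in electronic energy above the minimum at the reactant end of the path at ωB97M-V/def2-TZVP//B3LYP-D3(BJ)/ma-def2-SVP (with p functions on hydrogen) in a conductor-like polarizable continuum model of acetonitrile. From one end of the path to the other, the step comes to a reaction energy of -27.0 kcal/mol in electronic energy between the minima at the two ends of the path at ωB97M-V/def2-TZVP//B3LYP-D3(BJ)/ma-def2-SVP (with p functions on hydrogen) in a conductor-like polarizable continuum model of acetonitrile.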